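`Clc1ccc(CC[S@H+:9][SiH2-:6])cc1>>Clc1ccc(CC[S:9][SiH3:6])cc1`

`COc1cccc(CC[S@@H+:9][SiH2-:6])c1>>COc1cccc(CC[S:9][SiH3:6])c1`

Each of the two reactions drawn here, read from left to right, is a shift of a hydrogen from sulfur to silicon in the Lewis adduct of a silylene with a single thiol molecule, the second half of the insertion into the S-H bond, computed in the gas phase.

The single change between the two structures lies on the benzene ring: the 4-chlorophenyl member has a chlorine atom para to the side chain, and the 3-methoxyphenyl member has a methoxy group meta to it. Everything else in the two reactants is drawn alike, apart from the configuration at S9, which is arbitrary and does not affect the barriers. In each, S9 carries three bonds, to H9, to Si6 and to a two-carbon chain that ends at the ring, and it bears a formal positive charge; Si6 bears a formal negative charge and two other hydrogens. In both reactions the Si6-H9 bond forms and the S9-H9 bond breaks, while Si6-S9 is drawn as a single bond on both sides. The ring, the chain and the changed group keep their bonds as drawn. The changed group stands on neither S9 nor Si6 and on no atom next to them: two methylene carbons separate S9 from the ring, and the chlorine stands three ring bonds from the carbon that bears the chain, the methoxy group two. Each product is a neutral molecule with no formal charges. Its S9 has two bonds, to the chain and to Si6, and its Si6 carries three hydrogens, the former H9 among them.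

For either member a barrier is the height above the reactant at its lowest located minimum; the barriers are given at B3LYP-D3(BJ)/def2-SVP, in the gas phase, all of them; both kinds of energy rest on the geometries computed at B3LYP-D3(BJ)/def2-SVP, and the harmonic frequencies are computed there too; at 1.0 kcal/mol or less a gap counts as too close to call; the zero-point-corrected energy is the electronic energy plus the zero-point energy of the harmonic vibrations.

For the 4-chlorophenyl member the barrier in electronic energy is 14.8 kcal/mol, for the 3-methoxyphenyl member it is 16.1 kcal/mol; the 4-chlorophenyl member's is the lower by 1.3 kcal/mol.

In the zero-point-corrected energy one finds a barrier of 12.5 kcal/mol for the 4-chlorophenyl member and of 13.7 kcal/mol for the 3-methoxyphenyl member; between the two lies a gap of 1.2 kcal/mol, the 4-chlorophenyl member being the lower.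

The 4-chlorophenyl member's barrier moves by -2.3 kcal/mol from electronic energy to the zero-point-corrected energy, the 3-methoxyphenyl member's by -2.4 kcal/mol; the 3-methoxyphenyl member's barrier less the 4-chlorophenyl member's makes a gap of +1.3 kcal/mol before the change and of +1.2 kcal/mol after, a move of 0.1 kcal/mol.

For the 157 pairs counted in this class, which 136 reactions make up, 2.3 kcal/mol is the median size of a barrier's move and 0.1 kcal/mol that of a gap's; eight of ten gaps move by 0.2 kcal/mol or less; taken over the 58 pairs whose gap is called in electronic energy: the same order in the zero-point-corrected energy in 57, the other order in none, too close to call in 1; this pair is one of those counted.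

As for a further pair of this class, the gap in the zero-point-corrected energy is estimated as the gap in electronic energy, plus or minus 0.2 kcal/mol in eight cases of ten; the barriers themselves move at least twice as far: 2.3 kcal/mol in the median against 0.1 kcal/mol; these numbers leave aside how near the harmonic treatment comes to the truth.

This pair's own move of the gap, 0.1 kcal/mol, lies within the 0.2 kcal/mol that covers eight cases of ten; and the order stands: the lower barrier is the 4-chlorophenyl member's in electronic energy and in the zero-point-corrected energy.

How often such an estimate holds was counted on some computed cases of the class; for further cases it may hold less often.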